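The one bond that has to be broken in `FC(F)(F)[C:4]1=[CH:2][C@@H:3](c2ccc(Br)cc2)[O:9]1>>FC(F)(F)[C:4](/[CH:2]=[CH:3]/c1ccc(Br)cc1)=[O:9]` is O9-C3, and no bond forms between atoms that were apart. The reactant is a cyclic enol ether with a four-membered ring, made up of one oxygen and three carbons. Around that ring, O9 is joined to C4 and to C3, C4 is double-bonded to C2, and C2 is joined to C3. C4, the alkene carbon that carries the ring oxygen, bears the trifluoromethyl group. C2, its alkene partner, bears one hydrogen. C3 is the saturated ring carbon and a stereocentre, and it bears one hydrogen and a para-bromophenyl group. The ring opens at O9-C3, which breaks, while O9-C4 rises to a double bond, C4-C2 drops to a single bond, and C2-C3 rises to a double bond. The product is an open-chain enone: O9 is now a carbonyl oxygen on C4, C2 and C3 are the two carbons of an alkene drawn in the (E) form, and C3 is no longer a stereocentre.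

A card (the numbers of one class's reactions, counted together) of this reaction's class rests on 54 reactions that we have computed ourselves; each is, as drawn, a four-electron ring opening of a 2H-oxete; they all start from a 2H-oxete with a group at position 2, the saturated carbon, a 3-methyl or 4-methyl-2H-oxete with a group at position 2, a 2-methyl-2H-oxete with a group at position 3 or 4, or a 2H-oxete with a trifluoromethyl group at position 4 and a group at position 2; of each the card counts the path that forms the new stereogenic double bond in the (E) form. Energies are electronic energies at ωB97M-V/def2-TZVP//B3LYP-D3(BJ)/def2-SVP in the gas phase; a barrier counts from the minimum at the reactant end of the path. 21.2 kcal/mol is the card's median barrier, and 15.2 kcal/mol to 27.5 kcal/mol holds eight of ten of its barriers. With each member left out in turn, the median of the others misses its barrier by 3.9 kcal/mol on the mean and comes within two kcal/mol for 31% of them. This reaction's own estimate, made without it, is 21.3 kcal/mol. Calculated, this reaction's barrier is 19.4 kcal/mol. The range of eight in ten of the card's barriers has this one inside it. At 1.9 kcal/mol too high, the estimate's miss is smaller than the card's mean error of 3.9 kcal/mol. At the saddle point, O9-C3 measures 1.96 Å to 2.01 Å in eight of ten of the card's reactions, 1.98 Å by the card's estimate and 1.98 Å in the calculation.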